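Two bonds have to be made in `O=[C:3]=[C:1](F)F.CCC[C:7]#[C:9]C(F)(F)F>>CCC[C:7]1=[C:9](C(F)(F)F)[C:1](F)(F)[C:3]1=O`: C1-C9 and C3-C7. None has to be broken outright. C1-C3 drops to a single bond. C7-C9 is drawn triple on the left and double on the right.

Let me place the atoms. On the left, C3 is the central carbon of the ketene: it carries the oxygen and is double-bonded to C1. C1 carries two fluorines. In the alkyne, C7 carries the propyl chain and C9 carries the trifluoromethyl group. So C1 goes to C9, and C3 goes to C7. I check that against the right side: C3 keeps its oxygen as a ring carbonyl, C1 keeps both fluorines and sits between C3 and C9, and C7 and C9 stay joined. The product has a ring of four atoms. The step drawn here, read from left to right, is a [2+2] cycloaddition of a ketene with an alkyne to a cyclobutenone.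

Now I fix what the numbers mean. Here the level is B3LYP-D3(BJ)/def2-SVP in the gas phase, energies are told in electronic energy and a barrier is measured from the complex of the two partners, save where something else is named. By bond order is meant the Wiberg bond order in the IAO basis, by charge the IAO charge.

I walk the path from the reactant end. The atoms to watch are C3 and C7, and C1 and C9. 2% into the stretch of the path in which the bonds change, the electronic energy at B3LYP-D3(BJ)/def2-SVP in the gas phase stands at 7.6 kcal/mol above the complex of the two partners; C1-C9 is 2.87 Å long (bond order 0.02), C3-C7 is 2.38 Å long (0.10).

Now the top of the climb. How high does it stand? The calculation gives a barrier of 11.1 kcal/mol at B3LYP-D3(BJ)/def2-SVP in the gas phase, in electronic energy, above the complex of the two partners. Beside it stands a barrier of 14.0 kcal/mol at ωB97M-V/def2-TZVP//B3LYP-D3(BJ)/def2-SVP in the gas phase, in electronic energy, above the complex of the two partners.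

Where on the stretch does the transition state lie? The transition state is reached at 17% of the stretch of the path in which the bonds change. Is that early or late by the bond orders? Early or late is judged here by the bond orders: on average the two forming bonds have come 22% of their way at the transition state (early under 40%, late over 60%), which makes it early; the place on the way, in per cent of the stretch, is a second measure.

Now I want the order of the two new bonds. Do C1-C9 and C3-C7 change together or one after the other? Along the path C1-C9 lags behind C3-C7. Which of them has come further at the transition state? C3-C7 is further along than C1-C9 at the transition state. How far along the stretch does each make its change? C3-C7 has made half of its change by 21% of the stretch of the path in which the bonds change, and C1-C9 has made half of its change by 62% of that stretch. Along the path the bonds change in one stage.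

Next I turn to C1, with its two fluorines, and to C9, with the trifluoromethyl group. The bond to read is C1-C9. 75% into the stretch of the path in which the bonds change, the electronic energy at B3LYP-D3(BJ)/def2-SVP in the gas phase stands at 11.2 kcal/mol below the complex of the two partners; C1-C9 is 1.98 Å long (bond order 0.65), C3-C7 is 1.52 Å long (0.89).

The point at 75% of that stretch is not the path's end: its energy stands 57.0 kcal/mol above the minimum at the product end of the path. The calculation finds a -68.2 kcal/mol reaction energy at B3LYP-D3(BJ)/def2-SVP in the gas phase, in electronic energy, between the minima at the two ends of the path.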